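`CC(=O)OC[c:6]1[n:8][n:1][n:4](-c2ccccc2)[n:7]1`

Which bonds change in this tetrazole step, and what barrier goes with it?

A phenyl group sits on N4 and an acetoxymethyl group sits on C6, as the labelled reaction shows: `CC(=O)OC[c:6]1[n:8][n:1][n:4](-c2ccccc2)[n:7]1>>CC(=O)OC[C:6]#[N+:7][N-:4]c1ccccc1.[N:8]#[N:1]`. As drawn, from left to right, this step is a loss of dinitrogen from a 2,5-disubstituted tetrazole to a nitrile imine.

Take the reactant, `CC(=O)OC[c:6]1[n:8][n:1][n:4](-c2ccccc2)[n:7]1`, ring first. It has five ring atoms, one carbon and four nitrogens, and they run C6, N8, N1, N4, N7 and back to C6. The substituent on C6 begins with a methylene, which is bonded to C6 on one side and to the single-bonded oxygen of the acetate ester on the other. N4 carries the phenyl ring through a bond from nitrogen to carbon. N8, N1 and N7 bear no substituent. N7 stands between the two substituted ring atoms, C6 and N4, while N8 and N1 are neighbours on the opposite arc of the ring. The reactant is drawn with no formal charges on the ring atoms.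

Two ring bonds break: C6-N8 and N4-N1. They lie on either side of the pair N8 and N1, so that pair leaves as one molecule, `[N:8]#[N:1]`, in which N1-N8 is drawn as a triple bond. The ring is gone from the other product, `CC(=O)OC[C:6]#[N+:7][N-:4]c1ccccc1`, which is an open chain of C6, N7 and N4. C6-N7 is drawn there as a triple bond, and C6 bears that bond and the methylene. N7 carries a formal positive charge. N4 carries a formal negative charge and keeps its phenyl group. No bond of the ester group changes, and none of the phenyl ring.

Counted from the reactant at its lowest located minimum: electronic energies, gas phase, geometries from B3LYP-D3(BJ)/def2-SVP throughout. 45.6 kcal/mol at M06-2X/def2-TZVP, 46.4 kcal/mol at ωB97M-V/def2-TZVP: this step's barrier moves by +0.8 kcal/mol between the two. Eight of ten of the 125 steps of its class computed alike show a move between +0.7 kcal/mol and +1.9 kcal/mol, with a median of +1.2 kcal/mol: this step lies inside that span. In eight of ten or more of these steps the class's median, added to the barrier at M06-2X/def2-TZVP, gave the barrier at ωB97M-V/def2-TZVP to within 0.7 kcal/mol: on a next step of the class computed alike allow for that much. On this step itself 45.6 kcal/mol with the median added gives 46.8 kcal/mol, 0.4 kcal/mol from the 46.4 kcal/mol at ωB97M-V/def2-TZVP: within that allowance.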